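`N[C:9](=[O:8])[C:2](O)=[CH2:1]`

The bonds that have to change are C1-O8, C2-C1, C9-C2 and C9-O8, and the reaction as drawn is `N[C:9](=[O:8])[C:2](O)=[CH2:1]>>N[C:9]1=[C:2](O)[CH2:1][O:8]1`. A class here gathers steps in which the same bonds change; in this step a carbon-oxygen bond forms, a carbon-carbon single bond becomes a double bond, a carbon-carbon double bond becomes a single bond and a carbon-oxygen double bond becomes a single bond; its fellow members are steps that start from one molecule, from a public data set, recomputed here. Of a structure only the changing bonds, and which of them have an atom in common, decide on membership; 9 non-hydrogen atoms is the largest member's size. The reactant `[CH2:1]=[C:2](O)[C:9](N)=[O:8]` is a primary amide on a three-carbon chain. Its carbonyl carbon C9 bears the amino group and the doubly bonded oxygen O8, and it is joined by a single bond to C2. C2 bears a hydroxyl group and is doubly bonded to C1, a methylene end with two hydrogens. The carbonyl oxygen and the methylene end are the two atoms that have to meet, and they are the termini of the chain O8, C9, C2, C1. C1-O8 forms between them. C2-C1 drops to a single bond, C9-O8 drops to a single bond, and C9-C2 rises to a double bond. At the saddle point the reacting atoms form a ring of four atoms. The product `N[C:9]1=[C:2](O)[CH2:1][O:8]1` has a new ring of three carbons and one oxygen, in which O8 bridges C9 and C1. C1 is now a methylene carbon bonded to O8 and C2, and the new double bond joins C9, with its amino group and ring oxygen, to C2, with its hydroxyl group. Barriers from the minimum at the reactant end of the path, in electronic energy, in the gas phase, on geometries optimised at B3LYP-D3(BJ)/def2-SVP. -2.1 kcal/mol: by so much this step's barrier moves from M06-2X/def2-TZVP, 69.5 kcal/mol, to ωB97M-V/def2-TZVP, 67.4 kcal/mol. Eight of ten of the 123 steps of its class computed alike show a move between -3.0 kcal/mol and -2.0 kcal/mol, with a median of -2.5 kcal/mol: this step lies inside that span. For a next step of this class computed alike, add the class's median to its barrier at M06-2X/def2-TZVP and allow 0.5 kcal/mol either way for the barrier at ωB97M-V/def2-TZVP: eight of ten or more of the counted steps lay inside. Taken as it is, this step's barrier at M06-2X/def2-TZVP misses the one at ωB97M-V/def2-TZVP by 2.1 kcal/mol; the class's median added gives a sum of 67.0 kcal/mol, 0.4 kcal/mol away: within the allowance. This step is itself among the 123 steps counted.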